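`C[C@@H:6]1[C:8](=O)[CH:9]=[C:5]1c1cccnc1`

A methyl group and one hydrogen sit on C6, a pyridyl group sits on C5, one hydrogen sits on C9, and a carbonyl oxygen sits on C8, as drawn in `C[C@@H:6]1[C:8](=O)[CH:9]=[C:5]1c1cccnc1>>C/[CH:6]=[C:5](\c1cccnc1)[CH:9]=[C:8]=O`. The pyridyl group is joined to C5 through the ring carbon one atom removed from its nitrogen. The reactant is a cyclic ketone with four carbon atoms in its ring and one double bond in that ring. The ring runs from the stereocentre C6 to the carbonyl carbon C8, on to C9 and C5, and back to C6, with the double bond between C9 and C5. The C8-C6 bond breaks, and the ring opens to a chain. C9-C5 drops to a single bond. C8-C9 rises to a double bond, and C8 now bears two double bonds, one to C9 and one to oxygen, as the ketene end of the product. C5-C6 rises to a double bond, drawn with the methyl group and the pyridyl group cis to each other, and C6 is no longer a stereocentre.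

We have computed 41 reactions of this reaction's class ourselves and counted them into a card (the numbers of one class's reactions, counted together); as drawn, each of them is an electrocyclic ring opening of a cyclobutenone to a vinylketene; all of them start from a 4-methylcyclobutenone with a group at position 3; where a reaction has more than one path, the card counts the one that forms the new stereogenic double bond in the (Z) form. Electronic energies throughout, at ωB97M-V/def2-TZVP//B3LYP-D3(BJ)/def2-SVP in the gas phase; barriers are measured from the minimum at the reactant end of the path. On the card the middle eight tenths of the barriers run from 27.0 kcal/mol to 31.3 kcal/mol, around a median of 27.9 kcal/mol. The card's test on itself: each member is left out in turn and given the median of the others; the mean absolute error is 1.0 kcal/mol, and 83% of the estimates lie within two kcal/mol. This reaction's own estimate, made without it, is 27.9 kcal/mol. For this reaction the calculation gives a barrier of 27.8 kcal/mol. Among the card's barriers this one lies inside the span that holds eight of ten. At 0.1 kcal/mol too high, the estimate's miss is smaller than the card's mean error of 1.0 kcal/mol. At the saddle point, eight of ten of the card's reactions show C8-C6 at 2.08 Å to 2.12 Å; estimate 2.09 Å, calculation 2.09 Å.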